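`C[CH:8]([CH3:1])[S@:6](C)=[N:5]C(=O)c1ccoc1`

I read the groups first. S6 carries a methyl group and C8. C8 carries a methyl group and C1, so it is a secondary carbon. C1 is a methyl carbon, and H1 is one of its three hydrogens. N5 sits on S6 by a double bond as drawn. N5 also carries an acyl group: a carbonyl joined to a furan ring.

Now the whole step, as drawn: `C[CH:8]([CH3:1])[S@:6](C)=[N:5]C(=O)c1ccoc1>>C[CH:8]=[CH2:1].C[S:6][NH:5]C(=O)c1ccoc1`. I commit to the changes. H1-N5 forms. H1-C1 breaks. C8-S6 breaks. C1-C8 rises to a double bond. S6 and N5 stay joined as their double bond drops to a single bond, and the two products part at C8-S6.

The step drawn here, read from left to right, is a syn elimination of a sulfilimine over five centres, the nitrogen taking the beta hydrogen, giving an alkene and a sulfenamide.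

I go through what the forecaster reasoned from these structures. The forecaster reasoned that N5 would act as an internal base and pull H1 off C1 while C8-S6 would let go. It reasoned that the acyl group would draw the nitrogen lone pair into the carbonyl and make the abstraction a little harder. The forecaster argued that N5 would still be a good proton acceptor. The forecaster expected the methyl group on C8 to stabilize partial positive character there. The alkene should give the barrier no special help. The forecaster judged that these points gave one figure for the barrier. The forecaster expected H1-C1 and H1-N5 to change together. It judged that the transition state would be central, with bond breaking and bond making balanced about evenly. It expected a single stage from reactant to products, with no intermediate.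

Now I walk the path. What follows is electronic energy at B3LYP-D3(BJ)/def2-SVP in the gas phase, with each barrier counted from the minimum at the reactant end of the path, wherever nothing else is named. The bond orders are of Wiberg's kind, in the IAO basis.

I hold H1-N5, H1-C1 and C8-S6 in view. At 24% of the stretch of the path in which the bonds change, the electronic energy at B3LYP-D3(BJ)/def2-SVP in the gas phase is 12.5 kcal/mol above the minimum at the reactant end of the path, with H1-N5 at 1.95 Å (bond order 0.06), H1-C1 at 1.11 Å (0.88), C8-S6 at 2.02 Å (0.79).

Where does the transition state lie? The transition state is reached at 62% of the stretch of the path in which the bonds change.

What stands at H1-N5, H1-C1 and C8-S6 there? At 62% of the stretch of the path in which the bonds change, the electronic energy at B3LYP-D3(BJ)/def2-SVP in the gas phase is 22.5 kcal/mol above the minimum at the reactant end of the path, with H1-N5 at 1.42 Å (bond order 0.36), H1-C1 at 1.28 Å (0.54), C8-S6 at 2.44 Å (0.42).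

I want its character next. On that, the blind forecast that the transition state would be central holds: at the transition state the three forming and breaking bonds stand, on average, at 46% of their change in bond order; under 40% counts as early and over 60% as late, so it is central; the per cent of the stretch measures something else, the place on the way.

Do H1-C1 and H1-N5 change one after the other? The blind forecast that the two bonds would change together along the path holds: along the path H1-C1 and H1-N5 change together.

The forecast that the path would run in one stage holds: along the path the bonds change in one stage.

How high is the climb? The calculation gives a barrier of 33.9 kcal/mol in electronic energy above the minimum at the reactant end of the path at ωB97M-V/def2-TZVP//B3LYP-D3(BJ)/def2-SVP in the gas phase. The second figure is a barrier of 22.5 kcal/mol in electronic energy above the minimum at the reactant end of the path at B3LYP-D3(BJ)/def2-SVP in the gas phase. The blind forecast of 27.0 kcal/mol for the barrier in electronic energy above the minimum at the reactant end of the path at B3LYP-D3(BJ)/def2-SVP in the gas phase turned out 4.5 kcal/mol too high.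

I read H1-N5, H1-C1 and C8-S6 once more. At 99% of the stretch of the path in which the bonds change, the electronic energy at B3LYP-D3(BJ)/def2-SVP in the gas phase is 1.1 kcal/mol above the minimum at the reactant end of the path, with H1-N5 at 1.03 Å (bond order 0.84), H1-C1 at 1.98 Å (0.05), C8-S6 at 2.76 Å (0.07).

From the point at 99% of that stretch the energy has 8.7 kcal/mol yet to fall to the minimum at the product end of the path. The step has a -7.6 kcal/mol reaction energy in electronic energy between the minima at the two ends of the path at B3LYP-D3(BJ)/def2-SVP in the gas phase.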